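Which bonds change in `CC(C)/[CH:2]=[S+:1]/[O-:8].c1csc([CH:6]=[CH2:4])c1>>CC(C)[C@H:2]1[S:1][O:8][CH2:4][C@@H:6]1c1cccs1`, and how high is the barrier of this step? In the reactant on the left, C2 carries an isopropyl group and one hydrogen and is doubly bonded to S1. S1 holds the formal positive charge and is also bonded to O8, which holds the formal negative charge. In the reactant on the right, the alkene carbon C6 carries one hydrogen and a thiophene ring, attached through the ring carbon that adjoins the ring sulfur, while C4 is a methylene end. As drawn, from left to right, this step is a 1,3-dipolar cycloaddition of a sulfine (a thiocarbonyl oxide) to an alkene. This sulfine has two forms, and this step starts from the one with the larger group on carbon across from the oxygen; its barrier and reaction energy count from that form alone. Two bonds form between the reactants: C2-C6 links the carbon bearing the isopropyl group to the carbon bearing the thiophene ring, and O8-C4 links the oxygen to the methylene end. C2-S1 drops to a single bond, and C6-C4 drops to a single bond. At the saddle point the reacting atoms form a ring of five atoms, and the arrangement is exo. The product has a new saturated ring with sulfur and oxygen as neighbours, and its formal charges are gone. C2 and C6 are stereocentres, each drawn with a defined configuration, and C4 bears two hydrogens and O8. Measured from the separated molecules, the two barriers share one level, B3LYP-D3(BJ)/def2-SVP, which also gave geometries and harmonic frequencies; each gas counts as ideal, 1 atm, 298.15 K; in this class two molecules meet at the saddle point. To reach a free energy of activation the electronic barrier is corrected for zero-point energy, for thermal enthalpy and, through minus the temperature times its change, for entropy. This step has an electronic barrier of 8.3 kcal/mol; in free energy it stands at 23.0 kcal/mol: a correction of +14.7 kcal/mol. By itself the entropy term is +13.8 kcal/mol: two molecules that moved freely are one unit at the saddle point, and that motion is now vibration. The class is counted over 491 steps: their median correction is +14.9 kcal/mol, and four in five of them fall between +14.0 kcal/mol and +15.8 kcal/mol; the step told here lies inside that range. With 14.9 kcal/mol added, the electronic barrier met the barrier in free energy within 0.9 kcal/mol in at least four of five counted steps; the same serves for a further step of the class. For this step the sum is 23.2 kcal/mol, the computed barrier 23.0 kcal/mol: a gap of 0.2 kcal/mol, inside the margin.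

How often such an estimate holds was counted on some computed cases of the class; for further cases it may hold less often.

The def2-SVP basis is too small for the bonds of oxidised sulfur. On the same geometries the more reliable ωB97M-V/def2-TZVP gives this step an electronic barrier of 20.2 kcal/mol.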